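Student: How high is the barrier when the carboxyl carbon of `C/C(=C\O)C(=O)C(=O)O` moves over to the enol carbon, and what does the saddle point look like?

Let me begin with what a forecaster could see before any number was at hand. It had the two drawn structures, `C/[C:5]([C:9](=[O:2])[C:8](=O)O)=[CH:3]\O` and `C[C:5](=[C:9]=[O:2])[C@H:3](O)[C:8](=O)O`, the list of bonds that change, and the method. It had no energy, no length and no bond order. From the drawings anyone can read the event. C8, the carbon of the carboxyl group, is bonded to the ketone carbon C9 in the reactant and to C3, the carbon that bears the hydroxyl group, in the product. The bond C8-C9 breaks and the bond C8-C3 forms. C5, which carries the methyl group, lies between C9 and C3. In the reactant it is drawn with a double bond to C3, in the product with a double bond to C9.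

The forecaster reasoned that C8 would have to bridge C9 and C3 across C5. It thought that the migrating carbon should keep partial bonding to both ends at once, so that both partial bonds should be stretched and weak at the saddle point. A shift of this kind was thought to be intrinsically difficult. The forecaster expected some help from the hydroxyl group on C3 and from the carboxyl group's own carbonyl, but it expected that help to trim the penalty only. The forecaster judged that the product should lie above the reactant. It concluded that the transition state should be late, with the forming bond expected to be somewhat tighter than the breaking one.

Now to the optimised saddle point, starting with its geometry. The new contact appears as C8-C3 measuring 2.11 Å at the transition state. On that distance, the forecast of 2.00 Å for C8-C3 was 0.11 Å too short, which counts as a hit. The departing bond is found as C8-C9 measuring 2.03 Å. The forecast of 2.10 Å for C8-C9 was 0.07 Å too long, which counts as a hit. The guess that the forming bond would be tighter than the breaking one does not hold, though: C8-C3 is the longer of the two.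

Next comes the question of how far the change has come. A convention is needed for that: by bond order is meant the Wiberg bond order in the IAO basis, by charge the IAO charge, at B3LYP-D3(BJ)/def2-SVP. By that count, C8-C3 has covered 37% of the way to its product bond order at the transition state, and C8-C9 has covered 59% of the way to its product bond order. Over both bonds, the two forming and breaking bonds have made 48% of their change in bond order on average. As to the place of the saddle point on the path, the blind forecast that the transition state would be late does not hold: the saddle point is central.

That leaves the height you asked about. For everything in kilocalories, energies are given in electronic energy at ωB97M-V/def2-TZVP//B3LYP-D3(BJ)/def2-SVP in the gas phase, unless something else is named, and a barrier is counted from the minimum at the reactant end of the path. The two ends of the path are separated by a reaction energy in electronic energy between the minima at the two ends of the path at ωB97M-V/def2-TZVP//B3LYP-D3(BJ)/def2-SVP in the gas phase that comes to 13.4 kcal/mol. The climb to the saddle point comes out as a barrier of 76.7 kcal/mol in electronic energy above the minimum at the reactant end of the path at ωB97M-V/def2-TZVP//B3LYP-D3(BJ)/def2-SVP in the gas phase. Concerning this height, the blind forecast of 43.0 kcal/mol for the barrier in electronic energy above the minimum at the reactant end of the path at ωB97M-V/def2-TZVP//B3LYP-D3(BJ)/def2-SVP in the gas phase was 33.7 kcal/mol too low.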